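Student: If a paper quotes a barrier for this ring closure, how much does the number depend on the level at which it was obtained?

Let us begin with the bonds. In `c1ccc([C:6](/[CH:1]=[CH:5]\[CH:2]=[CH2:8])=[CH2:4])cc1` one new bond is needed: C8-C4 forms, joining the two methylene ends of the open chain. The three double bonds of the chain give way as drawn: C8-C2 drops to a single bond, C5-C1 drops to a single bond, and C6-C4 drops to a single bond. Between them, C2-C5 rises to a double bond and C1-C6 rises to a double bond. Nothing breaks outright. The chain runs C4, C6, C1, C5, C2, C8, so joining its ends closes a six-membered ring, and the product is `c1ccc([C:6]2=[CH:1][CH:5]=[CH:2][CH2:8][CH2:4]2)cc1`, with the phenyl group still on C6.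

All of this happens in the same step, through one saddle point. That saddle point, and the minima on both sides of it, were optimised at B3LYP-D3(BJ)/def2-SVP in the gas phase. The other levels are single points on those structures.

Before any energy is named, we need a convention: barriers are counted from the reactant at its lowest located minimum; unless something else is named they are given in electronic energy, in the gas phase, at B3LYP-D3(BJ)/def2-SVP.

Now your question splits into smaller ones. What does it do to the barrier if we keep these structures and go to another level without the dispersion term and with a different basis set? What does it do if we keep the method of the geometry and go to the triple-zeta basis set? And how high is the barrier itself at each of the three?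

Take the shifts one level at a time. For the first change, set against B3LYP-D3(BJ)/def2-SVP, B3LYP/6-31G(d)//B3LYP-D3(BJ)/def2-SVP moves the barrier, counted from the reactant at its lowest located minimum, by 0.5 kcal/mol, which counts as about the same, both in electronic energy in the gas phase.

For the second change, set against B3LYP-D3(BJ)/def2-SVP, B3LYP-D3(BJ)/def2-TZVP//B3LYP-D3(BJ)/def2-SVP moves the barrier, counted from the reactant at its lowest located minimum, by 1.0 kcal/mol, which counts as about the same, both in electronic energy in the gas phase.

That leaves the heights themselves, which you can now read beside one another in the order we have used. For the closure of the ring, the barrier in electronic energy above the reactant at its lowest located minimum in the gas phase, always with the saddle point and the minima on both sides as optimised at B3LYP-D3(BJ)/def2-SVP, comes to 24.1 kcal/mol at B3LYP-D3(BJ)/def2-SVP, 24.6 kcal/mol at B3LYP/6-31G(d) and 25.1 kcal/mol at B3LYP-D3(BJ)/def2-TZVP.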